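`CC[C:5]#[N+:2][N-:6]C.FC(F)(F)OC[C:4]#[CH:3]>>CC[c:5]1[n:2][n:6](C)[cH:3][c:4]1COC(F)(F)F`

`C[N-:6][N+:2]#[C:5]c1ccc(F)cc1.FC(F)(F)OC[C:4]#[CH:3]>>C[n:6]1[n:2][c:5](-c2ccc(F)cc2)[c:4](COC(F)(F)F)[cH:3]1`

One class holds both reactions shown: taken from left to right as drawn, either one is a 1,3-dipolar cycloaddition of a nitrile imine to an alkyne.

The ethyl member carries an ethyl group on C5, the 4-fluorophenyl member a 4-fluorophenyl group there, and that is the one change between the two drawings. On the left-hand side of each reaction stand two molecules. One is the nitrile imine, a chain of C5, N2 and N6, with a triple bond between C5 and N2, a plus charge on N2, a minus charge on N6 and a methyl group on N6. The other is an alkyne with a triple bond between C4 and C3: C3 is the terminal carbon and carries a hydrogen, and C4 carries a methylene group linked through oxygen to a trifluoromethyl group. On the right-hand side stands one molecule, a five-membered ring of C5, N2, N6, C3 and C4 with no formal charges. Two bonds form, C5-C4 and N6-C3, and they close the ring. No bond breaks as drawn. What is gone are the triple bonds of C5-N2 and C4-C3, and each of these atom pairs remains joined as a bond of the ring. The changed group sits directly on C5, an atom whose bonds change, on both sides: on the left at the end of the nitrile imine, on the right on the ring carbon between N2 and C4. In the 4-fluorophenyl member the fluorine stands further off, on the benzene ring carbon opposite the one bonded to C5.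

Only the medium changes; the reaction energies stay electronic and at B3LYP-D3(BJ)/def2-SVP; reaction energies are ranked with their signs, the more negative being the lower, and not ranked at 1.0 kcal/mol or less apart; both reaction energies are defined alike: the difference between the separate, relaxed molecules of the two sides, with the left-hand side subtracted; the four numbers rest on the structures optimised in the gas phase.

In the gas phase the reaction energy of the ethyl member is -115.6 kcal/mol and that of the 4-fluorophenyl member -116.6 kcal/mol; with a difference of 1.0 kcal/mol no lower member is named.

In a conductor-like polarizable continuum model of toluene, -114.6 kcal/mol is computed as the reaction energy of the ethyl member, -115.8 kcal/mol as that of the 4-fluorophenyl member; the difference comes to 1.2 kcal/mol, and the lower value belongs to the 4-fluorophenyl member.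

Subtracting the ethyl member's reaction energy from the 4-fluorophenyl member's gives the energy of a formal exchange: the 4-fluorophenyl member's reaction forwards, the ethyl member's backwards.

On going from the gas phase to the conductor-like model of toluene the reaction energy of the ethyl member shifts by +1.0 kcal/mol, the one of the 4-fluorophenyl member by +0.8 kcal/mol; the difference between the two changes by 0.2 kcal/mol, from -1.0 kcal/mol to -1.2 kcal/mol.

For 190 counted pairs from 199 reactions of the class, by size, reaction energies shift by 0.8 kcal/mol in the median and differences change by 0.3 kcal/mol; eight in ten differences change by no more than 0.7 kcal/mol; a lower member can be named in the gas phase in 136 pairs: in the conductor-like model of toluene the same member is lower in 126, the other in none, and the call is too close in 10; this pair is one of the pairs counted for the class.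

Looking ahead to the next pair of this class, the difference in the conductor-like model of toluene can be put equal to the one in the gas phase, a rule that is off by 0.7 kcal/mol or less eight times out of ten; the ranking is kept in 126 of 136 ranked pairs; single reaction energies are shifted at least twice as much, 0.8 kcal/mol against 0.3 kcal/mol in the median; what is measured is the change of medium, not the error of the continuum model.

Held against that rule, this pair's difference changes by 0.2 kcal/mol, within the rule's 0.7 kcal/mol; the call is too close in the gas phase; in the conductor-like model of toluene the lower reaction energy belongs to the 4-fluorophenyl member.

How often such an estimate holds was counted on some computed cases of the class; for further cases it may hold less often.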